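The question is which bonds change between which labelled atoms in the step `COC(=O)c1ccc(-[n:7]2[n:8][n:1][c:4](C(F)(F)F)[n:6]2)cc1>>COC(=O)c1ccc([N-:7][N+:6]#[C:4]C(F)(F)F)cc1.[N:8]#[N:1]`, and what sits at those atoms. As drawn, from left to right, this step is a loss of dinitrogen from a 2-substituted tetrazole to a nitrile imine.

C4 carries a trifluoromethyl group, and N7 carries a benzene ring whose para carbon bears a methyl ester group. The reactant holds these two substituents on a five-membered ring of four nitrogen atoms and one carbon atom, in which N7 is bonded to N8 and N6, N8 to N1, and C4 to N1 and N6. Each of N8, N1 and N6 is a bare ring nitrogen, with no substituent and no hydrogen. The reactant as drawn holds no formal charge. Two bonds break, C4-N1 and N7-N8: N1 leaves C4, and N8 leaves N7. The two departing atoms form one molecule of dinitrogen, in which N8-N1 is drawn as a triple bond. In the open-chain product the atoms run N7, N6, C4. N7 has a formal negative charge, N6 has a formal positive charge, and C4-N6 is drawn as a triple bond.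

Every structure stays as optimised in the gas phase; a solvent model changes the energy alone; the zero of every barrier is the reactant at its lowest located minimum; the barriers told here are electronic energies, all at B3LYP-D3(BJ)/def2-SVP. From a conductor-like polarizable continuum model of acetonitrile to the SMD (solvation model based on density) continuum model of acetonitrile this step's barrier goes from 41.5 kcal/mol to 42.7 kcal/mol: the change of model shifts the barrier by +1.2 kcal/mol. Looking at all 274 counted steps of this class, this change of model moves the barrier by +1.1 kcal/mol in the median; +0.7 kcal/mol to +1.3 kcal/mol covers eight of ten steps; this step, itself counted, lies within that span. If a further step of this class is in question, its barrier in the conductor-like model of acetonitrile plus 1.1 kcal/mol stands for the one in the SMD model of acetonitrile; the margin on that is 0.4 kcal/mol (so far does the span reach from its median); no error of a continuum model is in that margin, only the spread of the shift. Worked through for this step, 41.5 kcal/mol plus 1.1 kcal/mol equals 42.6 kcal/mol; computed in the SMD model of acetonitrile, the barrier is 42.7 kcal/mol; the two lie 0.1 kcal/mol apart, inside the margin; the barrier in the conductor-like model of acetonitrile, left as it is, lies 1.2 kcal/mol from the value computed in the SMD model of acetonitrile.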